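`C1CC([C:9]([O:2][CH2:6][CH:8]=[CH2:3])=[CH2:7])C1`

The question is what exchanging the cyclobutyl group on C9 for a 4-nitrophenyl group does to the barrier of this rearrangement and to its transition state.

Begin with the drawn structures. The cyclobutyl member is `C1CC([C:9]([O:2][CH2:6][CH:8]=[CH2:3])=[CH2:7])C1>>C1CC([C:9](=[O:2])[CH2:7][CH2:3][CH:8]=[CH2:6])C1`, and the 4-nitrophenyl member is `O=[N+]([O-])c1ccc([C:9]([O:2][CH2:6][CH:8]=[CH2:3])=[CH2:7])cc1>>O=[N+]([O-])c1ccc([C:9](=[O:2])[CH2:7][CH2:3][CH:8]=[CH2:6])cc1`. In both, C9 bears O2 and the methylene carbon C7, and O2 bears the allyl chain through C6. The varied group sits directly on C9. In the 4-nitrophenyl member the nitro group stands further off, on the ring carbon opposite the one joined to C9. C9 keeps its three neighbours, yet it stands next to O2 and C7, and each of these atoms carries a bond that forms or breaks. C7-C3 forms and O2-C6 breaks. Around them, C9-O2 rises to a double bond, C7-C9 drops to a single bond, C6-C8 rises to a double bond and C8-C3 drops to a single bond. The reacting atoms form a ring of six atoms, and the transition state is a chair in both members.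

The forecaster reasoned that negative charge would build on O2 and spread onto C7 and C9, while C6, C8 and C3 would carry positive character, but it was mistaken about C9, since resonance in the enolate-like unit puts the negative charge only on the ends, O2 and C7. From that mistaken premise, it reasoned that a group on C9 able to take electron density into a pi system should stabilise such a transition state. The forecaster expected the 4-nitrophenyl group to do this, and it expected no such help from the cyclobutyl group. The forecaster thought that conjugation in the reactant would cancel part of the gain. The forecaster concluded that the 4-nitrophenyl member should have the lower barrier, and it guessed a size for the gap.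

Unless something else is named, an energy here is an electronic energy at ωB97M-V/def2-TZVP on geometries from B3LYP-D3(BJ)/def2-SVP in the gas phase and a barrier is counted from the reactant at its lowest located minimum. Concerning the direction of the effect, the blind forecast that the 4-nitrophenyl member would have the lower barrier holds: the barrier in electronic energy above the reactant at its lowest located minimum at ωB97M-V/def2-TZVP//B3LYP-D3(BJ)/def2-SVP in the gas phase for the 4-nitrophenyl member, 29.4 kcal/mol, is lower than that for the cyclobutyl member, 32.5 kcal/mol. Set side by side, the barrier in electronic energy above the reactant at its lowest located minimum at ωB97M-V/def2-TZVP//B3LYP-D3(BJ)/def2-SVP in the gas phase of the cyclobutyl member lies 3.1 kcal/mol above that of the 4-nitrophenyl member. For the size of that gap, the blind forecast of 2.0 kcal/mol for the gap by which the 4-nitrophenyl member would lie below the other, both barriers taken in electronic energy above the reactant at its lowest located minimum at ωB97M-V/def2-TZVP//B3LYP-D3(BJ)/def2-SVP in the gas phase, came out 1.1 kcal/mol too small, which counts as a hit.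

Next come the transition states, with C7-C3 and then O2-C6 as the bonds to follow. Bond orders are Wiberg bond orders in the IAO basis and charges are IAO charges, at B3LYP-D3(BJ)/def2-SVP. The two members are about the same in the share of its change in bond order that C7-C3 has made, the share of its change in bond order that O2-C6 has made, the charge on O2, the charge on C6 and the charge on C3, all at the transition state. For the cyclobutyl member alone, at the transition state of the cyclobutyl member, O2-C6 is further along than C7-C3. Along the path, the transition state is central in both members. C7 is one end of C7-C3 and a neighbour of C9, and the calculation places on it a charge of -0.32 e on C7 at the transition state of the cyclobutyl member beside a charge of -0.30 e on C7 at the transition state of the 4-nitrophenyl member.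

The step ends in `C=CCCC(=O)C1CCC1` and `C=CCCC(=O)c1ccc([N+](=O)[O-])cc1`, and the reaction energy in electronic energy between the reactant and the product, each at its lowest located minimum at ωB97M-V/def2-TZVP//B3LYP-D3(BJ)/def2-SVP in the gas phase for the 4-nitrophenyl member, -19.7 kcal/mol, and that for the cyclobutyl member, -20.4 kcal/mol, are about the same. The last comparison returns to the barriers. The barrier in electronic energy above the reactant at its lowest located minimum at B3LYP-D3(BJ)/def2-SVP in the gas phase for the 4-nitrophenyl member, 24.2 kcal/mol, is lower than that for the cyclobutyl member, 27.6 kcal/mol.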